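`c1ccc(OC[C:2]2([F:9])[N:6]=[N:5]2)cc1`

Reading this as someone who makes things, I start at the ring carbon C2: it carries a fluorine, F9, and a phenoxymethyl arm, and it is bonded to both nitrogens, N5 and N6. The step as drawn is `c1ccc(OC[C:2]2([F:9])[N:6]=[N:5]2)cc1>>c1ccc(OC[C:2][F:9])cc1.[N:6]#[N:5]`. As drawn, from left to right, this step is a loss of dinitrogen from a diazirine to a carbene. The diazirine ring on the left has three atoms, one carbon and two nitrogens, with a double bond between the two nitrogens. The arm runs from C2 through a methylene carbon to an oxygen, and that oxygen is bonded to an unsubstituted phenyl ring. On the way to the right-hand side, C2-N6 breaks and C2-N5 breaks. No bond between two atoms is drawn as new on the product side. N6-N5 rises to a triple bond. The two nitrogens, N5 and N6, leave as one small molecule, dinitrogen, `N#N`. The other product, `[F:9][C:2]COc1ccccc1`, is the carbene. Its carbon C2 has two neighbours as drawn, F9 and the methylene carbon, and the three-atom ring is gone. A reaction energy is the difference between the separate, relaxed molecules of the two sides; the comparison is of electronic energies in the gas phase; both levels are run on one set of geometries, from B3LYP-D3(BJ)/def2-SVP. The reaction energy of this step is 9.8 kcal/mol at M06-2X/def2-TZVP, 6.7 kcal/mol at ωB97M-V/def2-TZVP; the shift is -3.1 kcal/mol. For this class (106 counted steps), the median shift is -2.6 kcal/mol and eight of ten fall between -2.9 kcal/mol and -1.8 kcal/mol; this step, one of those counted, lies under that span. With a further step of this class in hand, the reaction energy at ωB97M-V/def2-TZVP is estimated as the one at M06-2X/def2-TZVP less 2.6 kcal/mol, allowing 0.8 kcal/mol, as far as that span reaches from the median; the margin tells how well the one level can stand in for the other in this class, not how accurate either is. For this step the rule yields 9.8 kcal/mol less 2.6 kcal/mol, that is 7.2 kcal/mol; at ωB97M-V/def2-TZVP the calculation gives 6.7 kcal/mol, 0.5 kcal/mol away, inside the margin; the rule aside, 3.1 kcal/mol separates the value at M06-2X/def2-TZVP from the value at ωB97M-V/def2-TZVP; a step beyond the span's end nearer the median can still lie inside the margin, which is the span's longer side.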